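Two sides stand in the drawing: `c1(n[n:5]cc(-c2cnnc(n2)OC(C)C)n1)OC(C)C.C[CH2:1][Br:9]>>O(C(C)C)c1nncc(n1)-c1nc(OC(C)C)n[n+:5]([CH2:1]C)c1.[Br-:9]`. In the substrate, N5 is a ring nitrogen with two ring neighbours, a carbon bearing hydrogen and a second nitrogen. Beyond that carbon stands the carbon that bears the other ring; beyond that second nitrogen stands a carbon that bears an isopropoxy group. In the bromoethane, C1 is a methylene carbon carrying a methyl group and Br9.

Which bonds change? N5-C1 forms and C1-Br9 breaks. In the product, N5 carries the ethyl group and a formal positive charge, and Br9 is a bromide ion. Both reactants are neutral as drawn, while the products carry opposite formal charges. Both isopropoxy groups and the bond between the two rings stand unchanged in the product.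

In kind, the step is a substitution of halide by the ring nitrogen of a pyridine-type heteroarene.

How high is the barrier of this step, and can one number say it? Here, barriers count from the separated molecules, in gas-phase electronic energy, unless noted. The neural network potential OrbMol v2 yielded both energies and geometries. The saddle point of this step has a barrier of 30.1 kcal/mol in electronic energy above the separated molecules. The path began from one starting conformer.

What happens to that figure in another kind of energy? The free energy here treats low modes after Grimme: the entropy of each vibration lies between that of a harmonic oscillator and that of a free rotor, closer to the rotor the softer the vibration, while zero-point energy and enthalpy stay harmonic. Free energy (Grimme's treatment of low modes, 1 atm and 298 K) in place of electronic energy lifts the barrier counted from the separate molecules by 12.8 kcal/mol. The saddle point then has a barrier of 42.9 kcal/mol in free energy above the isolated molecules.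

Does the figure also depend on where the count begins? The electronic barrier is 4.4 kcal/mol higher from the complex of both partners than from the isolated molecules. For this saddle point that comes to a barrier of 34.5 kcal/mol in electronic energy above the two partners' complex. In free energy the same saddle point has a barrier of 35.7 kcal/mol in free energy above the two partners' complex. The potential was built to copy ωB97M-V with def2-TZVPD.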